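`CO[c:3]1[cH:5][cH:6]o[cH:9]1.COC(=O)[CH:8]=[O:4]>>COC(=O)[C@@H:8]1[C@@H:9]2O[C@@H:6]([CH:5]=[C:3]2OC)[O:4]1`

`CO[c:3]1[cH:5][cH:6]o[cH:9]1.C[CH:8]=[O:4]>>CO[C:3]1=[CH:5][C@@H:6]2O[C@H:9]1[C@@H:8](C)[O:4]2`

Each of the two reactions drawn here, read from left to right, is a hetero-Diels-Alder reaction of a diene with a heterodienophile.

Both reactions share one diene, a furan that carries a methoxy group on C3, and both use the carbon-oxygen double bond of an aldehyde, C8-O4, as the heterodienophile. The diene lies within the furan ring: one double bond joins C9 and C3, the other joins C5 and C6, and its two ends, C9 and C6, are the ring carbons bonded to the ring oxygen. Two bonds form: C9-C8 and C6-O4. No bond breaks. C8-O4 drops to a single bond, C3-C5 rises to a double bond, and C9-C3 and C5-C6 drop to single bonds. The one group that is changed stands on C8, an atom that takes up a new bond: the aldehyde carbon bears a methoxycarbonyl group in the methoxycarbonyl member and a methyl group in the methyl member. Each product is a bridged bicycle. Its new six-membered ring runs through C9, C3, C5, C6, O4 and C8, and the former furan oxygen spans C6 and C9. The methoxy group remains on C3, and the varied group remains on C8.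

Both levels use one set of geometries, optimised at B3LYP-D3(BJ)/def2-SVP; a gap is called only where it is larger than 1.0 kcal/mol; the kind of energy and the medium stay the same throughout: electronic energy, in the gas phase; the zero of both barriers is the separated molecules.

At B3LYP/def2-SVP the barrier is 19.3 kcal/mol for the methoxycarbonyl member and 25.2 kcal/mol for the methyl member: the methoxycarbonyl member has the lower barrier, by 5.9 kcal/mol.

At B3LYP-D3(BJ)/def2-SVP one finds a barrier of 12.5 kcal/mol for the methoxycarbonyl member and of 19.4 kcal/mol for the methyl member: the two lie 6.9 kcal/mol apart, and the methoxycarbonyl member has the lower barrier.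

Between B3LYP/def2-SVP and B3LYP-D3(BJ)/def2-SVP the two barriers move by -6.8 kcal/mol (the methoxycarbonyl member) and -5.8 kcal/mol (the methyl member); taken as the methyl member's barrier less the methoxycarbonyl member's, the gap is +5.9 kcal/mol at B3LYP/def2-SVP and +6.9 kcal/mol at B3LYP-D3(BJ)/def2-SVP, a move of 1.0 kcal/mol.

With 509 pairs of 516 reactions of this class counted, a barrier's move has a median size of 7.2 kcal/mol, a gap's move one of 0.3 kcal/mol, and eight of ten gaps move by no more than 0.8 kcal/mol; among the 349 pairs with a called gap at B3LYP/def2-SVP the order is the same at B3LYP-D3(BJ)/def2-SVP for 322, the other way round for 2 and too close to call for 25; this pair is one of those counted.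

As for a further pair of this class, the gap at B3LYP/def2-SVP stands for the gap at B3LYP-D3(BJ)/def2-SVP, give or take 0.8 kcal/mol in eight cases of ten; a single barrier is another matter: its median move, 7.2 kcal/mol, is at least twice the gap's, 0.3 kcal/mol; these numbers are on the change of level alone, not on how true either level is.

Here the gap moves by 1.0 kcal/mol, which is beyond the allowance of 0.8 kcal/mol; the pair's order holds: the methoxycarbonyl member has the lower barrier at B3LYP/def2-SVP and at B3LYP-D3(BJ)/def2-SVP.

How often such an estimate holds was counted on some computed cases of the class; for further cases it may hold less often.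

Each member's transition state is the exo one; the endo paths are not compared here.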